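What lay open to the forecaster were the structures, the bonds that change, the level and the medium. Every number of the calculation lay hidden from it. The step as drawn is `FC(F)(F)O/[CH:4]=[CH:2]/[CH:7]=[CH:8]/COC[CH:1]=[CH2:6]>>FC(F)(F)O[C@@H:4]1[CH2:6][C@@H:1]2COC[C@@H:8]2[CH:7]=[CH:2]1`.

The step drawn here, read from left to right, is an intramolecular Diels-Alder reaction.

What can be read off the drawing? The diene is the chain C4, C2, C7, C8, with a trifluoromethoxy group on C4. The dienophile is the terminal alkene C1=C6. A tether of carbon, oxygen and carbon links C8 to C1. The new bonds are C8-C1 and C4-C6. C7-C2 rises to a double bond, while C8-C7, C2-C4 and C1-C6 each drop to a single bond. The product holds a five-membered ring with the ether oxygen in it, fused to a six-membered ring of carbon.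

How high should the climb be? The forecaster judged that neither partner was strongly activated. It reasoned that the oxygen lone pair could donate a little into the diene, and it thought the three fluorines would pull the other way. The forecaster concluded that the diene would be only weakly polarized. The barrier should then be that of an essentially unactivated thermal reaction. The forecaster argued that the tether would lower this barrier by removing translational cost, and it thought the bending of the tether into the forming ring would raise it again.

What should the forming bonds look like? The forecaster reasoned that the tether would pull C8 and C1 together. Closing the tether's ring should force C8-C1 to be the shorter forming bond. The forecaster expected the unconstrained C4-C6 to be the longer one.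

Where should the saddle point lie? The forecaster concluded that it would sit midway along the path, with both new bonds still long and the diene only partly rearranged.

Now the energies. In what follows, unless something else is named, an energy here is an electronic energy at ωB97M-V/def2-TZVP on geometries from B3LYP-D3(BJ)/def2-SVP in the gas phase and a barrier is counted from the minimum at the reactant end of the path. For the step as a whole the calculation has a -42.9 kcal/mol reaction energy at ωB97M-V/def2-TZVP//B3LYP-D3(BJ)/def2-SVP in the gas phase, in electronic energy, between the minima at the two ends of the path. Between the two ends stands a 21.8 kcal/mol barrier at ωB97M-V/def2-TZVP//B3LYP-D3(BJ)/def2-SVP in the gas phase, in electronic energy, above the minimum at the reactant end of the path. The blind forecast of 28.0 kcal/mol for the barrier in electronic energy above the minimum at the reactant end of the path at ωB97M-V/def2-TZVP//B3LYP-D3(BJ)/def2-SVP in the gas phase came out 6.2 kcal/mol too high.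

Next come the distances. The saddle point of this path has a cis ring fusion. The optimised structure has C8-C1 measuring 2.26 Å at the transition state. The forecast of 2.15 Å for C8-C1 came out 0.11 Å too short, which counts as a hit. At the other end of the diene, the same structure has C4-C6 measuring 2.22 Å. The forecast of 2.40 Å for C4-C6 came out 0.18 Å too long. Set side by side, C4-C6 at the transition state, 2.22 Å, is shorter than C8-C1, 2.26 Å. For scale, the finished ring has C8-C1 measuring 1.54 Å at the product end of the path and C4-C6 measuring 1.53 Å.

How far has the reaction come at this point? For this question, charges are IAO charges and bond orders are Wiberg bond orders in the IAO basis, at B3LYP-D3(BJ)/def2-SVP. The new bonds stand with a bond order of 0.33 for C8-C1 at the transition state and a bond order of 0.37 for C4-C6. C8-C1 has made 33% of its change in bond order, and C4-C6 has made 37% of its change in bond order. On average the two forming bonds stand at 35% of their change in bond order. C4-C6 and C8-C1 are about equally far along at the transition state. Along the diene chain the calculation has a bond order of 1.44 for C2-C4 at the transition state, a bond order of 1.39 for C7-C2 and a bond order of 1.49 for C8-C7. The alkene carbons share a bond order of 1.52 for C1-C6. Across the whole path, the path has a single stage. The blind forecast that the transition state would be central does not hold: the saddle point is early.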